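Two dienes lie in front of me: `C=CC(=C)C(F)(F)F`, the trifluoromethyl member, and `C=CC(=C)F`, the fluoro member. I take these two and leave the other three for a moment. Each meets the same partner, `C=CC(=O)OCC#N`. I write the fluoro case out with its labels: `F[C:1]([CH:9]=[CH2:3])=[CH2:7].N#CCOC(=O)[CH:2]=[CH2:4]>>N#CCOC(=O)[C@@H:2]1[CH2:7][C:1](F)=[CH:9][CH2:3][CH2:4]1`.

What must happen? C3 and C4 are both methylene ends, and C3-C4 forms. C7 is a methylene end too, C2 carries the ester group, and C7-C2 forms. Two bonds form and none breaks. C3-C9 drops to a single bond. C1-C7 drops to a single bond. C4-C2 drops to a single bond. C9-C1 rises to a double bond. The product is a ring of six carbons that keeps one double bond, between C9 and C1. In the fluoro member and in the trifluoromethyl member alike, the reacting atoms form a ring of six atoms at the transition state, and that transition state is endo, with the ester carbonyl group s-cis to the reacting C4-C2 double bond.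

What differs? Only the group on C1. C1 is an inner carbon of the diene, bonded to C7 and C9. The group stays on C1 in the product. I sort the five members by what stands on C1. In the fluoro, bromo and chloro members a single atom sits there. In the trifluoromethyl and methyl members a carbon sits there, bearing three fluorine atoms or three hydrogens. Do the members of one group sit side by side in their barriers? How high is each barrier?

Now I need energies. What follows is electronic energy at ωB97M-V/def2-TZVP on geometries from B3LYP-D3(BJ)/def2-SVP in the gas phase wherever nothing else is named, with each barrier counted from the separated molecules. The five barriers span a range of 3.8 kcal/mol between the lowest and the highest value of the barrier in electronic energy above the separated molecules at ωB97M-V/def2-TZVP//B3LYP-D3(BJ)/def2-SVP in the gas phase in the series. Where does each member stand? Going through them all, in rising order of the barrier in electronic energy above the separated molecules at ωB97M-V/def2-TZVP//B3LYP-D3(BJ)/def2-SVP in the gas phase: the trifluoromethyl member, 13.5 kcal/mol; the methyl member, 14.6 kcal/mol; the bromo member, 15.9 kcal/mol, and the chloro member, 16.2 kcal/mol, about the same; the fluoro member, 17.3 kcal/mol.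

Which other quantity changes from member to member? I take the reaction energy next. Across the five, in rising order of the reaction energy in electronic energy between the separate, relaxed molecules of the two sides at ωB97M-V/def2-TZVP//B3LYP-D3(BJ)/def2-SVP in the gas phase: the trifluoromethyl member, -50.6 kcal/mol; the bromo member, -48.1 kcal/mol, and the chloro member, -47.9 kcal/mol, and the methyl member, -47.7 kcal/mol, and the fluoro member, -47.3 kcal/mol, about the same.

Now I turn to the transition state itself. By bond order is meant the Wiberg bond order in the IAO basis, by charge the IAO charge, at B3LYP-D3(BJ)/def2-SVP. C7 stands next to C1. The next atom to ask about is C7. Across the five, in rising order of the charge on C7 at the transition state: the fluoro member, -0.30 e; the bromo member, -0.26 e, and the chloro member, -0.26 e, and the methyl member, -0.25 e, and the trifluoromethyl member, -0.24 e, about the same.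

Which of the two new bonds has come further? I start with the fluoro member. C3-C4 stands at 46% of its change in bond order at the transition state of the fluoro member, and C7-C2 stands at 26% of its change in bond order. C3-C4 is further along than C7-C2 at the transition state of the fluoro member. I check the methyl member in the same way. C3-C4 stands at 46% of its change in bond order at the transition state of the methyl member, and C7-C2 stands at 24% of its change in bond order. At the transition state of the methyl member, C3-C4 is further along than C7-C2. Then I go back to the trifluoromethyl member. C3-C4 stands at 39% of its change in bond order at the transition state of the trifluoromethyl member, and C7-C2 stands at 26% of its change in bond order.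

What about the distance across C7 and C2? The optimised structure of the trifluoromethyl member has C7-C2 at 2.42 Å. The fluoro member has C7-C2 at 2.47 Å at the transition state of the fluoro member.

One question is left: where on the path do these transition states stand? In the calculation, the transition state is early in all five members.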